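The reactant `CC[C:7]#[N+:9][N-:6]C` carries an ethyl group on C7 and a methyl group on N6, and `C[N-:6][N+:9]#[C:7]c1ccc([N+](=O)[O-])cc1` differs from it in the group on C7 alone, which is here a 4-nitrophenyl group. Its nitro group stands at the ring carbon opposite the bond to C7. In both molecules N9 links C7 to N6, and as drawn N9 bears a positive formal charge and N6 a negative one. Each adds to ethylene, `[CH2:4]=[CH2:1]`, as the ethyl case shows: `CC[C:7]#[N+:9][N-:6]C.[CH2:4]=[CH2:1]>>CC[C:7]1=[N:9][N:6](C)[CH2:1][CH2:4]1`. C7-C4 and N6-C1 form, C4-C1 drops to a single bond, C7-N9 drops to a double bond, and a ring of five atoms closes. The one change therefore sits directly on an atom that gains a bond.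

The forecaster argued that the barrier would be governed mostly by the bending of the reactant on its way to the transition state. It reasoned that orbital match would add a smaller contribution. The forecaster thought that the ethyl group would neither delocalize the charge of the reactant nor resist its bending. The forecaster reasoned that the 4-nitrophenyl group would conjugate with the reactant and lower its ground-state energy. That stabilization would be partly surrendered as the reactant bends toward ethylene. The withdrawal of charge should also weaken the main orbital interaction with ethylene. The forecaster concluded that the ethyl member would have the lower barrier, and it guessed the size of the gap.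

Here the level is ωB97M-V/def2-TZVP//B3LYP-D3(BJ)/def2-SVP in the gas phase, energies are told in electronic energy and a barrier is measured from the separated molecules, save where something else is named. The blind forecast that the ethyl member would have the lower barrier does not hold: the barrier in electronic energy above the separated molecules at ωB97M-V/def2-TZVP//B3LYP-D3(BJ)/def2-SVP in the gas phase for the ethyl member, 5.2 kcal/mol, is higher than that for the 4-nitrophenyl member, 4.0 kcal/mol. The blind forecast of 2.0 kcal/mol for the gap by which the ethyl member would lie below the other, both barriers taken in electronic energy above the separated molecules at ωB97M-V/def2-TZVP//B3LYP-D3(BJ)/def2-SVP in the gas phase, came out 3.2 kcal/mol too large. From one member to the other, the barrier in electronic energy above the separated molecules at ωB97M-V/def2-TZVP//B3LYP-D3(BJ)/def2-SVP in the gas phase of the 4-nitrophenyl member lies 1.2 kcal/mol below that of the ethyl member.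

The two transition states can now be read atom by atom. The charges are IAO charges and the bond orders are of Wiberg's kind, in the IAO basis, at B3LYP-D3(BJ)/def2-SVP. The transition state is early in both members. The changed group stands on C7. The bond to ask about next is C7-C4, then N6-C1. At the transition state of the ethyl member, C7-C4 and N6-C1 are about equally far along, and at the transition state of the 4-nitrophenyl member, C7-C4 and N6-C1 are about equally far along. The two members are about the same in the share of its change in bond order that C7-C4 has made, the share of its change in bond order that N6-C1 has made, the charge on C7, the charge on C4 and the charge on C1, all at the transition state. The atom that bonds to C1 shows a difference: the charge on N6 at the transition state of the 4-nitrophenyl member, -0.19 e, is more positive than that at the transition state of the ethyl member, -0.23 e.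

The step ends at the rings `CCC1=NN(C)CC1` and `CN1CCC(c2ccc([N+](=O)[O-])cc2)=N1`, and the reaction energy in electronic energy between the separate, relaxed molecules of the two sides at ωB97M-V/def2-TZVP//B3LYP-D3(BJ)/def2-SVP in the gas phase for the 4-nitrophenyl member, -75.4 kcal/mol, is lower than that for the ethyl member, -71.9 kcal/mol. Finally, the barrier in electronic energy above the separated molecules at B3LYP-D3(BJ)/def2-SVP in the gas phase for the ethyl member, 1.8 kcal/mol, and that for the 4-nitrophenyl member, 1.4 kcal/mol, are about the same.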